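`COC(=O)C[C:1]#[C:3][C:7](C)(C)[O:5][S:8]C`

The reacting atoms carry these groups: two methyl groups on C7, one methyl group on S8, and on C1 a methylene group that bears a methyl ester, as drawn in `COC(=O)C[C:1]#[C:3][C:7](C)(C)[O:5][S:8]C>>COC(=O)C[C:1](=[C:3]=[C:7](C)C)[S@:8](C)=[O:5]`. The step drawn here, read from left to right, is a [2,3]-sigmatropic rearrangement of a propargylic sulfenate to an allenyl sulfoxide.

The left-hand molecule is an open chain. C1 and C3 are the two ends of a triple bond, and C3 is bonded to C7. From C7 the chain runs on through O5 to S8, by way of the single bonds C7-O5 and O5-S8. S8 has two partners there, O5 and its methyl group. The right-hand molecule has C1, C3 and C7 in a row as an allene. C7 ends that allene with its two methyl groups, and C1 holds the methylene group and S8. S8 has three partners: C1, O5 and its methyl group, and O5 is bonded to S8 alone. The new bond is C1-S8, joining the two ends of the five-atom chain C1, C3, C7, O5, S8. The bond that is gone is C7-O5. C3-C7 rises to a double bond, O5-S8 rises to a double bond, and C1-C3, triple on the left, is a double bond on the right. S8 is a stereocentre in the product, drawn as one of its two mirror forms.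

Both levels are run on one set of geometries, from B3LYP-D3(BJ)/def2-SVP; the energies are electronic, in the gas phase; reaction energies are differences between the reactant and the product, each at its lowest located minimum. This step's reaction energy reads -1.2 kcal/mol at M06-2X/def2-TZVP and -3.3 kcal/mol at ωB97M-V/def2-TZVP: a shift of -2.1 kcal/mol. Within the class, over 138 counted steps, shifts run from -3.4 kcal/mol to -1.9 kcal/mol in eight cases of ten, with a median of -2.6 kcal/mol; this step, not one of those counted, lies inside that span. Given a further step of the class, take 2.6 kcal/mol off its reaction energy at M06-2X/def2-TZVP to estimate the one at ωB97M-V/def2-TZVP, with a margin of 0.8 kcal/mol, as far as that span reaches from the median; that margin is on the change of level alone. Applied to this step, the rule turns -1.2 kcal/mol into -3.8 kcal/mol (less 2.6 kcal/mol); the calculation at ωB97M-V/def2-TZVP has -3.3 kcal/mol; the difference, 0.5 kcal/mol, is inside the margin; taken over unchanged, the value at M06-2X/def2-TZVP would lie 2.1 kcal/mol from the one at ωB97M-V/def2-TZVP.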